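`O=C(C(F)(F)F)/[CH:2]=[CH:7]/[CH2:9][N:3]=[N+:1]=[N-:5]`

The bonds we have to name are N5-C2, which forms, and N3-C9, which breaks, and the reaction on the board is `O=C(C(F)(F)F)/[CH:2]=[CH:7]/[CH2:9][N:3]=[N+:1]=[N-:5]>>O=C(C(F)(F)F)[C@@H:2]([N:5]=[N+:1]=[N-:3])[CH:7]=[CH2:9]`. As drawn, from left to right, this step is a [3,3]-sigmatropic shift of an allylic azide (Winstein rearrangement). Let us read the two sides. On the left the azide is bonded to C9 through N3, N5 is its terminal nitrogen, and C2 carries the carbonyl group that bears the trifluoromethyl group. On the right the azide is bonded to C2 through N5, and N3 is now the terminal nitrogen. C9-C7 rises to a double bond. C7-C2 drops to a single bond.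

So what do we mean when we say "the barrier" of this step? How high is it, and does the height depend on the kind of energy we quote? From which minimum do we start counting?

Before we write any number on the board, we fix our terms: the level is ωB97M-V/def2-TZVP//B3LYP-D3(BJ)/def2-SVP in the gas phase and the energies are given in electronic energy, unless something else is named; a barrier is counted from the reactant at its lowest located minimum. We start from the bare electronic energy, where the calculation gives a 31.6 kcal/mol barrier in electronic energy above the reactant at its lowest located minimum at ωB97M-V/def2-TZVP//B3LYP-D3(BJ)/def2-SVP in the gas phase. Now we walk through the kinds of energy, one at a time. With zero-point energy in the count, we reach a 30.5 kcal/mol barrier in electronic energy with zero-point energy above the reactant at its lowest located minimum at ωB97M-V/def2-TZVP//B3LYP-D3(BJ)/def2-SVP in the gas phase. Enthalpy comes next, with a 30.0 kcal/mol barrier in enthalpy above the reactant at its lowest located minimum at ωB97M-V/def2-TZVP//B3LYP-D3(BJ)/def2-SVP in the gas phase. The harmonic free energy brings us to a 31.7 kcal/mol barrier in free energy (harmonic, 1 atm) above the reactant at its lowest located minimum at ωB97M-V/def2-TZVP//B3LYP-D3(BJ)/def2-SVP in the gas phase.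

Then we turn to the soft vibrations. Treating low modes after Grimme means that each vibration's entropy lies between that of a harmonic oscillator and that of a free rotor, the softer the vibration the closer to the rotor, while zero-point energy and enthalpy stay harmonic. That treatment leaves us with a 31.2 kcal/mol barrier in free energy (low modes after Grimme, 1 atm) above the reactant at its lowest located minimum at ωB97M-V/def2-TZVP//B3LYP-D3(BJ)/def2-SVP in the gas phase.

Now we change the standard state. The harmonic treatment then stands at a 31.7 kcal/mol barrier in free energy (harmonic, 1 M) above the reactant at its lowest located minimum at ωB97M-V/def2-TZVP//B3LYP-D3(BJ)/def2-SVP in the gas phase. The treatment after Grimme stands at a 31.2 kcal/mol barrier in free energy (low modes after Grimme, 1 M) above the reactant at its lowest located minimum at ωB97M-V/def2-TZVP//B3LYP-D3(BJ)/def2-SVP in the gas phase.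

What about our starting point? The path itself begins at a minimum of its own, which gives us a 30.6 kcal/mol barrier in electronic energy above the minimum at the reactant end of the path at ωB97M-V/def2-TZVP//B3LYP-D3(BJ)/def2-SVP in the gas phase.

Where does the step lead? We get a 6.4 kcal/mol reaction energy in electronic energy between the minima at the two ends of the path at ωB97M-V/def2-TZVP//B3LYP-D3(BJ)/def2-SVP in the gas phase. We also get a 7.9 kcal/mol reaction energy in electronic energy between the minima at the two ends of the path at B3LYP-D3(BJ)/def2-SVP in the gas phase.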